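In the reaction `CC[C:4]1=[CH:8][CH2:2][C:9](=O)[O:5][C@@H:7]1C>>CC/[C:4]([CH:8]=[CH2:2])=[CH:7]\C.O=[C:9]=[O:5]`, an ethyl group sits on C4, a methyl group on C7 and an exocyclic carbonyl oxygen on C9, while C2 is a methylene carbon and C8 carries one hydrogen. As drawn, from left to right, this step is a retro-hetero-Diels-Alder loss of carbon dioxide from a 3,6-dihydro-2-pyranone to a diene.

The reactant is a single six-membered ring of five carbon atoms and one oxygen atom. C9 and O5 make up its ester link, and its one carbon-carbon double bond lies between C4 and C8. C7, the carbon that carries the ring oxygen O5, is the one stereocentre drawn. The product side holds two separate molecules: an open-chain diene whose four-carbon backbone runs C2, C8, C4, C7, and carbon dioxide, made up of C9, O5 and the carbonyl oxygen. Two ring bonds break: C2-C9 is lost between the methylene carbon and the carbonyl carbon, and C7-O5 breaks between the stereocentre and the ring oxygen. The product side has no connection between labelled atoms that was absent from the reactant; what is new there is three double bonds. C2-C8 rises to a double bond, C4-C7 rises to a double bond and O5-C9 rises to a double bond, while C8-C4 drops to a single bond. C2 ends as the terminal methylene group of the diene. C7 ends as an alkene carbon, and across C4-C7 the drawing sets its methyl group on the same side as the ethyl group on C4.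

Everything here is at B3LYP-D3(BJ)/def2-SVP in the gas phase, the geometries and harmonic frequencies too; throughout this class one molecule becomes two; the two reaction energies told here are taken between the separate, relaxed molecules of the two sides, as the product side's energy less the reactant side's; free energies are for ideal gases at 298.15 K, each species at 1 atm. This step's reaction energy is 4.6 kcal/mol in electronic energy and -10.5 kcal/mol in free energy: a correction of -15.1 kcal/mol. The entropy term alone comes to -12.8 kcal/mol: two molecules move and turn freely where one did, and what was vibration is now free motion; the remaining -2.3 kcal/mol of the correction comes from zero-point energy and thermal enthalpy. Taking every class together, over 8,144 computed steps in which one molecule becomes two, none larger than 24 non-hydrogen atoms, the middle one of the corrections is -15.1 kcal/mol; four in five stay between -17.1 kcal/mol and -13.3 kcal/mol; for a step whose class is not counted, that gives: electronic reaction energy less 15.1 kcal/mol, margin 2.0 kcal/mol. That margin comes from the steps counted, most of which lose a small molecule, and does not hold for every class: many steps that split a molecule take off about 18 kcal/mol. In this one class 492 steps are counted: median correction -14.5 kcal/mol, four fifths of them between -15.2 kcal/mol and -13.7 kcal/mol; the step told here stands inside that range. To estimate the reaction energy in free energy of a further step of this class, take 14.5 kcal/mol off its electronic reaction energy and allow 0.8 kcal/mol (how far that range reaches from its median); neither margin says how accurate a reaction energy is at this level: each measures the spread of the correction. On this step the rule by the count of molecules gives -10.5 kcal/mol, which is the computed value to the tenth. By the class's rule the estimate is 4.6 kcal/mol less 14.5 kcal/mol, or -9.9 kcal/mol: a gap of 0.6 kcal/mol to the computed -10.5 kcal/mol, inside that rule's margin of 0.8 kcal/mol; of the two the rule by the count of molecules lands nearer.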